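How far along its path does the saddle point of this step lie, and where does that place the step within its class?

At the reactant end of the path, before any bond has started to change, the reaction stands as drawn: `[OH+]=C([C:6](Cl)=[CH2:5])/[CH:9]=[CH:8]/F>>OC1=[CH:9][C@H:8](F)[CH2:5][C+:6]1Cl`. The step drawn here, read from left to right, is a Nazarov cyclisation.

The reactant `[CH2:5]=[C:6](Cl)C(=[OH+])/[CH:9]=[CH:8]/F` is an open-chain cation with five carbons in its chain and no ring. The formal positive charge stands on the oxygen, which carries one hydrogen and is double-bonded to the unlabelled carbon in the middle of the chain. That carbon has two arms. On one side lies C6, which bears a chlorine atom and is double-bonded to C5, a methylene end with two hydrogens and no other group. On the other side lies C9, which bears one hydrogen and is double-bonded to C8. C8 is the other end of the chain, and it bears one hydrogen and a fluorine atom.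

The product `OC1=[CH:9][C@H:8](F)[CH2:5][C+:6]1Cl` is a five-membered carbon ring. Going round it from the unlabelled carbon, one meets C9, C8, C5 and C6, and then returns to the start. The oxygen is now a hydroxyl group, joined by a single bond to the unlabelled carbon, and the formal positive charge stands on C6.

One new bond closes the ring: C5-C8 forms, between the methylene end and the fluorine-bearing carbon. Nothing breaks outright in this step. C5-C6 drops to a single bond, and C9-C8 drops to a single bond. The double bond of the product lies between the hydroxyl-bearing carbon and C9, which still carries its hydrogen.

At the reacting atoms, the drawn structures then read as follows. C5 is a ring methylene between C6 and C8. C8 is a saturated carbon with its fluorine and its hydrogen, drawn as a stereocentre with one configuration. C6 holds its chlorine and stands next to the hydroxyl-bearing carbon. C9 stands next to the fluorine-bearing carbon.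

Counted from the minimum at the reactant end of the path, the energies are electronic, at B3LYP-D3(BJ)/def2-SVP in the gas phase; how far a bond has come is measured by the share made of its change in Wiberg bond order from end to end of the path. This step's barrier is 13.7 kcal/mol and its reaction energy -5.0 kcal/mol. The saddle point in numbers: C5-C8 2.15 Å (bond order 0.39). At the saddle point the forming bond has come 38% of its way; its class, 134 steps computed alike, has a median of 40%, with eight of ten from 33% to 50%: this step lies inside that span. These steps split at their median reaction energy, -5.8 kcal/mol: the half with the lower reaction energies has its saddle points at a median of 36%, the other half at 46%: in this class the bonds have come less far at the saddle points of the steps with the lower reaction energies; this step is of the half with the higher reaction energies. Three classes computed alike, in the order of their median reaction energies, each with that median and with the median of how far the bonds have come at its saddle points: 70 steps of the kind a diimide reduction of an alkyne: -89.3 kcal/mol, 15%; 54 steps of the kind a transfer of two hydrogens from an amine borane to an imine: -19.8 kcal/mol, 38%; this step's own class, 134 steps: -5.8 kcal/mol, 40%. In this step's class the bonds have come within 10 points of the class's median in eight of ten or more of the steps: so much to allow for on a next step of the class; less far the lower that next step's reaction energy.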